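Look at the groups on the reacting atoms in `C[N-:1][N+:7]#[C:2]C(F)(F)F.C/[CH:3]=[CH:6]/C>>C[N:1]1[N:7]=[C:2](C(F)(F)F)[C@@H:3](C)[C@@H:6]1C`. As drawn, from left to right, this step is a 1,3-dipolar cycloaddition of a nitrile imine to an alkene. What does the nitrile imine `C[N-:1][N+:7]#[C:2]C(F)(F)F` carry? N1 bears a methyl group and the formal negative charge; its neighbour N7 bears the formal positive charge and is triply bonded to C2, and C2 carries a trifluoromethyl group. And the alkene `C/[CH:3]=[CH:6]/C`? Its double bond joins C3 and C6, each of which bears one methyl group and one hydrogen, and the two methyl groups stand trans across that bond as drawn. Which bonds must change? A new bond C2-C3 forms, and a new bond N1-C6 closes the ring. C3-C6 drops to a single bond, and C2-N7 drops to a double bond. What is new in the product `C[N:1]1[N:7]=[C:2](C(F)(F)F)[C@@H:3](C)[C@@H:6]1C`? It has one ring of five atoms, free of formal charges, and C3 and C6 are now its two adjacent stereocentres. Barriers from the separated molecules, in electronic energy, in the gas phase, on geometries optimised at B3LYP-D3(BJ)/def2-SVP. 2.1 kcal/mol at B3LYP-D3(BJ)/def2-SVP, 5.8 kcal/mol at B3LYP-D3(BJ)/def2-TZVP: this step's barrier moves by +3.7 kcal/mol between the two. That move has a median of +2.6 kcal/mol in its class (175 steps computed alike) and runs from +2.1 kcal/mol to +3.9 kcal/mol in eight of ten: this step lies inside that span. Take the barrier at B3LYP-D3(BJ)/def2-SVP of a next step computed alike and add the median of its class; the barrier at B3LYP-D3(BJ)/def2-TZVP should lie within 1.3 kcal/mol of that: eight of ten or more of the counted steps lay inside. With nothing added this step's barriers at B3LYP-D3(BJ)/def2-SVP and at B3LYP-D3(BJ)/def2-TZVP lie 3.7 kcal/mol apart; adding the median gives 4.7 kcal/mol and leaves 1.1 kcal/mol: within the allowance. The 175 steps counted include this step.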